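`O=[S@@:5]1[CH2:8][CH:7]=[CH:3][C@H:9](c2ccccn2)[O:4]1`

The reactant is a six-membered ring of S5, C8, C7, C3, C9 and O4. S5 carries a second, doubly bonded oxygen outside the ring and is bonded to the ring oxygen O4 and to the methylene carbon C8. C9 carries a pyridine ring, attached at the carbon next to its nitrogen, and is bonded to O4. C7 and C3 share the ring double bond. The reaction as drawn is `O=[S@@:5]1[CH2:8][CH:7]=[CH:3][C@H:9](c2ccccn2)[O:4]1>>O=[S:5]=[O:4].c1ccc(/[CH:9]=[CH:3]/[CH:7]=[CH2:8])nc1`. The step drawn here, read from left to right, is a retro-hetero-Diels-Alder loss of sulfur dioxide from a sultine to a diene. The bonds C8-S5 and C9-O4 break. C8-C7 and C3-C9 each rise to a double bond, C7-C3 drops to a single bond, and O4-S5 gains double-bond character. The transition state is endo, and its reacting atoms form a ring of six atoms.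

The forecaster reasoned that the pyridine ring would weaken C9-O4 by stabilizing partial positive character at C9. It reasoned that the carbon-sulfur bond should be long and weak and the departing sulfur dioxide very stable. Against this, the forecaster expected the carbon-oxygen bond to break ahead of the carbon-sulfur bond, and that a fair amount of stretching would be needed before that stability could be felt. The forecaster reasoned that two sigma bonds traded for two pi bonds would favour the cyclic side somewhat. It expected the conjugation of the pyridine ring with the new diene to compensate only in part, so that the step would be uphill.

Barriers are counted from the reactant at its lowest located minimum; unless something else is named they are given in electronic energy, in the gas phase, at ωB97M-V/def2-TZVP//B3LYP-D3(BJ)/def2-SVP. For this saddle point the calculation gives a barrier in electronic energy above the reactant at its lowest located minimum at ωB97M-V/def2-TZVP//B3LYP-D3(BJ)/def2-SVP in the gas phase that comes to 21.4 kcal/mol. The blind forecast of 27.0 kcal/mol for the barrier in electronic energy above the reactant at its lowest located minimum at ωB97M-V/def2-TZVP//B3LYP-D3(BJ)/def2-SVP in the gas phase came out 5.6 kcal/mol too high.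

Zero-point vibration enters next, and the saddle point shows a barrier in electronic energy with zero-point energy above the reactant at its lowest located minimum at ωB97M-V/def2-TZVP//B3LYP-D3(BJ)/def2-SVP in the gas phase that comes to 19.9 kcal/mol. The enthalpy of activation is the difference in enthalpy between the transition state and the reactant. Here the step has a barrier in enthalpy above the reactant at its lowest located minimum at ωB97M-V/def2-TZVP//B3LYP-D3(BJ)/def2-SVP in the gas phase that comes to 20.0 kcal/mol. The harmonic treatment of free energy yields a barrier in free energy (harmonic, 1 atm) above the reactant at its lowest located minimum at ωB97M-V/def2-TZVP//B3LYP-D3(BJ)/def2-SVP in the gas phase that comes to 19.9 kcal/mol. The treatment of the low modes yields a barrier in free energy (low modes after Grimme, 1 atm) above the reactant at its lowest located minimum at ωB97M-V/def2-TZVP//B3LYP-D3(BJ)/def2-SVP in the gas phase that comes to 19.8 kcal/mol. A change of standard state brings a barrier in free energy (harmonic, 1 M) above the reactant at its lowest located minimum at ωB97M-V/def2-TZVP//B3LYP-D3(BJ)/def2-SVP in the gas phase that comes to 19.9 kcal/mol. With both changes the step has a barrier in free energy (low modes after Grimme, 1 M) above the reactant at its lowest located minimum at ωB97M-V/def2-TZVP//B3LYP-D3(BJ)/def2-SVP in the gas phase that comes to 19.8 kcal/mol.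

The structures can then be kept while the method changes. Keeping the structures of the saddle point and of the minima on both sides as B3LYP-D3(BJ)/def2-SVP gave them, the barrier in electronic energy above the reactant at its lowest located minimum in the gas phase is 17.7 kcal/mol at B3LYP-D3(BJ)/def2-SVP, 21.7 kcal/mol at M06-2X/def2-TZVP, 22.2 kcal/mol at PBE0-D3(BJ)/def2-SVP and 21.4 kcal/mol at ωB97M-V/def2-TZVP. Set against the geometry's own level, in electronic energy in the gas phase, the change from B3LYP-D3(BJ)/def2-SVP to M06-2X/def2-TZVP//B3LYP-D3(BJ)/def2-SVP raises the barrier, counted from the reactant at its lowest located minimum, by 4.0 kcal/mol. In the same comparison, in electronic energy in the gas phase, the change from B3LYP-D3(BJ)/def2-SVP to PBE0-D3(BJ)/def2-SVP//B3LYP-D3(BJ)/def2-SVP raises the barrier, counted from the reactant at its lowest located minimum, by 4.5 kcal/mol.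

Continuum models of two solvents come last. Going from the gas phase to a conductor-like polarizable continuum model of acetonitrile at B3LYP-D3(BJ)/def2-SVP, in electronic energy, lowers the barrier, counted from the reactant at its lowest located minimum, by 2.2 kcal/mol. Similarly placed, going from the gas phase to the SMD (solvation model based on density) continuum model of acetonitrile at B3LYP-D3(BJ)/def2-SVP, in electronic energy, lowers the barrier, counted from the reactant at its lowest located minimum, by 2.1 kcal/mol. For the other solvent, going from the gas phase to a conductor-like polarizable continuum model of toluene at B3LYP-D3(BJ)/def2-SVP, in electronic energy, lowers the barrier, counted from the reactant at its lowest located minimum, by 1.1 kcal/mol. The second model gives a further entry: going from the gas phase to the SMD (solvation model based on density) continuum model of toluene at B3LYP-D3(BJ)/def2-SVP, in electronic energy, moves the barrier, counted from the reactant at its lowest located minimum, by 0.9 kcal/mol, which counts as about the same.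

The path carries a 4.8 kcal/mol reaction energy in electronic energy between the minima at the two ends of the path at B3LYP-D3(BJ)/def2-SVP in the gas phase. The step shows a 4.2 kcal/mol reaction energy in electronic energy between the minima at the two ends of the path at ωB97M-V/def2-TZVP//B3LYP-D3(BJ)/def2-SVP in the gas phase. The fragments reach a 5.7 kcal/mol reaction energy in electronic energy between the separate, relaxed molecules of the two sides at ωB97M-V/def2-TZVP//B3LYP-D3(BJ)/def2-SVP in the gas phase. The blind forecast of 6.0 kcal/mol for the reaction energy in electronic energy between the separate, relaxed molecules of the two sides at ωB97M-V/def2-TZVP//B3LYP-D3(BJ)/def2-SVP in the gas phase came out 0.3 kcal/mol too high, which counts as a hit.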